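For the step `CC[C:2]1=[C:3](OC)[CH2:5][C:6](=O)[O:1][CH2:9]1>>CC[C:2]([C:3](OC)=[CH2:5])=[CH2:9].O=[C:6]=[O:1]`, how high is the barrier, and how far does that number differ from one level of theory to the next?

Two bonds have to break: C5-C6 and C9-O1. Nothing new is joined, and the remaining changes are changes of order between atoms already bonded. C5-C3 rises to a double bond, C2-C9 rises to a double bond, and O1-C6 rises to a double bond, while C3-C2 drops to a single bond. The reactant's ring, as drawn, has six atoms: C2, C3, C5, C6, O1 and C9. C5-C6 and C9-O1 both lie in that ring, so the ring falls apart into two molecules. C6 leaves with O1 and its carbonyl oxygen as carbon dioxide. The chain C9, C2, C3, C5 stays behind as the diene, with the ethyl group on C2 and the methoxy group on C3.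

The step drawn here, read from left to right, is a retro-hetero-Diels-Alder loss of carbon dioxide from a 3,6-dihydro-2-pyranone to a diene.

The saddle point and the minima on both sides were optimised at B3LYP-D3(BJ)/def2-SVP in the gas phase. Every other level here is a single point on those geometries: B3LYP-D3(BJ)/def2-TZVP, M06-2X/def2-TZVP and ωB97X-D/def2-TZVP. What barrier does each of them give? What reaction energy stands beside it? And how far does each barrier lie from the one at the geometry's own level?

Energies are given in electronic energy at B3LYP-D3(BJ)/def2-SVP in the gas phase, unless something else is named, and a barrier is counted from the reactant at its lowest located minimum. The starting figure for this saddle point is a 28.7 kcal/mol barrier in electronic energy above the reactant at its lowest located minimum at B3LYP-D3(BJ)/def2-SVP in the gas phase. The single point that keeps the functional and changes the basis set comes to a 26.1 kcal/mol barrier in electronic energy above the reactant at its lowest located minimum at B3LYP-D3(BJ)/def2-TZVP//B3LYP-D3(BJ)/def2-SVP in the gas phase. The second single point stands at a 35.1 kcal/mol barrier in electronic energy above the reactant at its lowest located minimum at M06-2X/def2-TZVP//B3LYP-D3(BJ)/def2-SVP in the gas phase. The third single point puts the step at a 32.7 kcal/mol barrier in electronic energy above the reactant at its lowest located minimum at ωB97X-D/def2-TZVP//B3LYP-D3(BJ)/def2-SVP in the gas phase.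

Now the balance between the two sides of the step, the diene and carbon dioxide against the ring. The calculation starts from a -0.1 kcal/mol reaction energy in electronic energy between the separate, relaxed molecules of the two sides at B3LYP-D3(BJ)/def2-SVP in the gas phase. The first single point has a -6.3 kcal/mol reaction energy in electronic energy between the separate, relaxed molecules of the two sides at B3LYP-D3(BJ)/def2-TZVP//B3LYP-D3(BJ)/def2-SVP in the gas phase. The second has a -2.3 kcal/mol reaction energy in electronic energy between the separate, relaxed molecules of the two sides at M06-2X/def2-TZVP//B3LYP-D3(BJ)/def2-SVP in the gas phase. The third has a -2.8 kcal/mol reaction energy in electronic energy between the separate, relaxed molecules of the two sides at ωB97X-D/def2-TZVP//B3LYP-D3(BJ)/def2-SVP in the gas phase.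

That leaves the distance of each single point from the barrier at the geometry's own level, taken in the same order. For the first single point, set against B3LYP-D3(BJ)/def2-SVP, B3LYP-D3(BJ)/def2-TZVP//B3LYP-D3(BJ)/def2-SVP lowers the barrier, counted from the reactant at its lowest located minimum, by 2.6 kcal/mol, both in electronic energy in the gas phase. For the second, set against B3LYP-D3(BJ)/def2-SVP, M06-2X/def2-TZVP//B3LYP-D3(BJ)/def2-SVP raises the barrier, counted from the reactant at its lowest located minimum, by 6.4 kcal/mol, both in electronic energy in the gas phase. For the third, set against B3LYP-D3(BJ)/def2-SVP, ωB97X-D/def2-TZVP//B3LYP-D3(BJ)/def2-SVP raises the barrier, counted from the reactant at its lowest located minimum, by 4.0 kcal/mol, both in electronic energy in the gas phase.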